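Which bonds change when this fluorine-bearing carbene meets ethylsilane, and what does the calculation make of the two sides?

Start with the drawing: `C1CCC(C[C:7][F:5])C1.CC[SiH3:6]>>CC[SiH2:6][C@H:7](CC1CCCC1)[F:5]`. As drawn, from left to right, this step is an insertion of a singlet carbene into the Si-H bond of a hydrosilane.

The carbene is `[F:5][C:7]CC1CCCC1`, and its reacting carbon is C7. The fluorine F5 sits directly on C7, which is drawn with two bonds and no hydrogen. A methylene group stands next to C7. That methylene group carries a cyclopentyl ring.

The hydrosilane is ethylsilane, `CC[SiH3:6]`. Its silicon Si6 bears an ethyl group and three hydrogens, and H6 is one of those three.

The product side holds one molecule, `CC[SiH2:6][C@@H:7]([F:5])CC1CCCC1`. Two bonds are new there. The C7-Si6 bond forms, joining the carbene carbon to silicon. The C7-H6 bond forms as well, and H6 is the hydrogen taken from Si6. The Si6-H6 bond breaks, and it is the one bond lost. C7 has four bonds on this side, and fluorine and silicon stand on the same carbon. The product is drawn with one defined configuration at C7.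

Everything here is at B3LYP-D3(BJ)/def2-SVP in the gas phase, the geometries and harmonic frequencies too; throughout this class two molecules become one; each reaction energy is the difference between the separate, relaxed molecules of the two sides: what the product side has, less what the reactant side has; each species counts as an ideal gas at 1 atm, 298.15 K; what is called the entropy term is minus the temperature times the change of entropy: plus where entropy is lost, minus where it is gained. In electronic energy the reaction energy is -83.3 kcal/mol, in free energy -65.3 kcal/mol: this step's correction comes to +18.0 kcal/mol. The entropy term alone comes to +12.9 kcal/mol: the product is one molecule where two moved and turned freely, and that motion is now vibration; the remaining +5.1 kcal/mol of the correction comes from zero-point energy and thermal enthalpy. Over all 30,148 computed steps in which two molecules become one, whatever their class, none larger than 28 non-hydrogen atoms, the median correction is +18.1 kcal/mol, four in five from +16.0 kcal/mol to +19.8 kcal/mol; a step of an unknown class can go by the rule by the count of molecules: add 18.1 kcal/mol to its electronic reaction energy, with a margin of 2.1 kcal/mol. The margin is too narrow for some kinds of joining, though, whose correction is only about 15 kcal/mol. For the 41 steps counted in this class alone the correction has a median of +16.6 kcal/mol and spans +15.4 kcal/mol to +18.3 kcal/mol in four cases of five; this step's own correction lies inside that range. On a further step of the class the estimate of the reaction energy in free energy is its electronic reaction energy plus 16.6 kcal/mol, with a margin of 1.7 kcal/mol, and at least four in five of the counted corrections lie that near the median; the two margins come from how far the corrections scatter; the error of the level itself is in neither. On this step, by the count of molecules alone, -83.3 kcal/mol plus 18.1 kcal/mol gives -65.2 kcal/mol, which lies 0.1 kcal/mol from the computed -65.3 kcal/mol: inside the count's margin of 2.1 kcal/mol. With the class known, -83.3 kcal/mol plus 16.6 kcal/mol comes to -66.7 kcal/mol, which leaves 1.4 kcal/mol to the computed -65.3 kcal/mol, inside the class's margin of 1.7 kcal/mol; on this step the rule by the count of molecules is the closer of the two.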